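Note to self on this pair: one set of starting structures, two ways to close the same ring. The partners are the diene `C/C=C/C=C/C` and the aldehyde `COC(=O)CC=O`, and the reaction as drawn for the exo path is `C/[CH:1]=[CH:7]/[CH:6]=[CH:5]/C.COC(=O)C[CH:4]=[O:8]>>COC(=O)C[C@@H:4]1[C@@H:1](C)[CH:7]=[CH:6][C@@H:5](C)[O:8]1`.

Read the labels carefully. In the diene the four-carbon chain runs C1, C7, C6, C5, with a methyl group on each of the terminal carbons, C1 and C5. The aldehyde has C4 as its carbonyl carbon and O8 as its oxygen, and C4 also carries a methylene group leading to the ester group. Two bonds form: C1-C4 forms between C1 and the carbonyl carbon, and C5-O8 forms between C5 and the carbonyl oxygen. C1-C7 drops to a single bond. C6-C5 drops to a single bond. C7-C6 rises to a double bond. C4-O8 drops to a single bond. The new ring holds six atoms: O8, C4, C1, C7, C6 and C5.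

All of that is shared, so the drawn bonds do not tell the paths apart. The names do: one path is exo, the other endo. The exo product side is `COC(=O)C[C@H:4]1[O:8][C@H:5](C)[CH:6]=[CH:7][C@@H:1]1C` and the endo product side is `COC(=O)C[C@H:4]1[O:8][C@@H:5](C)[CH:6]=[CH:7][C@H:1]1C`. Same atoms, same connections; with C4 held fixed, the two drawings have opposite configuration at C1 and C5.

Open questions, then. How long are C1-C4 and C5-O8 at each transition state? How far has each new bond come? How high is each barrier, and how wide is the gap between them? What sets the two transition states apart?

Geometry comes first, with one convention for talking about progress: bond orders are Wiberg bond orders in the IAO basis, at B3LYP-D3(BJ)/def2-SVP. Following the exo path to its saddle point, the optimised structure has 2.09 Å for C1-C4 and 2.02 Å for C5-O8 at the exo transition state. On the endo path, the saddle-point structure shows 2.02 Å for C1-C4 and 2.05 Å for C5-O8 at the endo transition state. In each of them the reacting atoms form a ring of six atoms. As for where these structures stand along the paths, the transition state is central in both paths. As for the progress of the two new bonds relative to each other, the two paths are about the same in the share of its change in bond order that C1-C4 has made and the share of its change in bond order that C5-O8 has made, all at the transition state.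

Now the heights of the two saddle points. The level is ωB97M-V/def2-TZVP//B3LYP-D3(BJ)/def2-SVP in the gas phase, the energies are given in electronic energy and a barrier is counted from the separated molecules, unless something else is named. Going from the exo path to the endo path lowers the barrier in electronic energy above the separated molecules at ωB97M-V/def2-TZVP//B3LYP-D3(BJ)/def2-SVP in the gas phase by 2.6 kcal/mol, from 24.5 kcal/mol to 21.9 kcal/mol. The endo path is favoured over the exo path, of the paths computed.

A second pair of barriers is worth keeping beside that one: the barrier in electronic energy above the separated molecules at B3LYP-D3(BJ)/def2-SVP in the gas phase on the exo path, 19.5 kcal/mol, is higher than that on the endo path, 17.5 kcal/mol. Turning from the saddle points to the finished rings, the reaction energy in electronic energy between the separate, relaxed molecules of the two sides at ωB97M-V/def2-TZVP//B3LYP-D3(BJ)/def2-SVP in the gas phase on the exo path, -28.7 kcal/mol, and that on the endo path, -29.4 kcal/mol, are about the same.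

Back to the transition states, one bond at a time. The carbon-carbon bond is the one to look at now, joining the methyl-bearing C1 to the carbonyl carbon C4. C1-C4 at the exo transition state, 2.09 Å, is longer than that bond at the endo transition state, 2.02 Å. Does the C1-C4 distance at the transition state go along with the barrier here?

In this pair the lower barrier in electronic energy above the separated molecules at ωB97M-V/def2-TZVP//B3LYP-D3(BJ)/def2-SVP in the gas phase goes with the shorter C1-C4 distance at the transition state.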